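`O=C[C:4]1=[CH:2][CH2:1][S:6][CH:9]=[CH:7]1`

What does a formyl group on C4 do to the opening of this six-membered sulfur ring?

Let us read the drawings first, slowly. Write down the formyl member, `O=C[C:4]1=[CH:2][CH2:1][S:6][CH:9]=[CH:7]1>>O=C/[C:4]([CH:2]=[CH2:1])=[CH:7]/[CH:9]=[S:6]`, and then the hydrogen member, `[CH:4]1=[CH:2][CH2:1][S:6][CH:9]=[CH:7]1>>[CH:4](/[CH:2]=[CH2:1])=[CH:7]/[CH:9]=[S:6]`. The reacting bond joins S6 to C1, and C1 is the ring methylene. The only thing that differs is the group on C4, a formyl group or a hydrogen. That group sits on neither end of the reacting bond, and on no atom next to one: C2 stands between C4 and C1, while C7 and C9 stand between C4 and S6. So the change is further off.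

Now follow the electrons as drawn. S6-C1 breaks and S6-C9 rises to a double bond. C7-C9 drops to a single bond and C4-C7 rises to a double bond. C2-C4 drops to a single bond and C1-C2 rises to a double bond. The ring has become an open chain with a methylene end at C1 and a thiocarbonyl end at C9.

What might one foresee from this? The forecaster reasoned, mistakenly, that the lone pair on S6 could push through C9 and C7 into C4; in fact it pushes charge onto C7 and C2, not onto C4 or a group on it. On that mistaken premise, a formyl group there would complete a push-pull arrangement and give its ring a stabilization absent from the hydrogen member. The forecaster expected only part of that stabilization to survive into the transition state. It thought the formyl group would regain less conjugation at an internal carbon of the chain. The forecaster concluded that the hydrogen member would have the lower barrier. A group so remote from the breaking bond should make only a small gap.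

The level is ωB97M-V/def2-TZVP//B3LYP-D3(BJ)/def2-SVP in the gas phase and the energies are given in electronic energy, unless something else is named; a barrier is counted from the reactant at its lowest located minimum. The blind forecast that the hydrogen member would have the lower barrier holds: the barrier in electronic energy above the reactant at its lowest located minimum at ωB97M-V/def2-TZVP//B3LYP-D3(BJ)/def2-SVP in the gas phase for the hydrogen member, 31.9 kcal/mol, is lower than that for the formyl member, 34.6 kcal/mol. The barrier in electronic energy above the reactant at its lowest located minimum at ωB97M-V/def2-TZVP//B3LYP-D3(BJ)/def2-SVP in the gas phase of the formyl member lies 2.7 kcal/mol above that of the hydrogen member. On the size of that gap, the blind forecast of 1.5 kcal/mol for the gap by which the hydrogen member would lie below the other, both barriers taken in electronic energy above the reactant at its lowest located minimum at ωB97M-V/def2-TZVP//B3LYP-D3(BJ)/def2-SVP in the gas phase, came out 1.2 kcal/mol too small, which counts as a hit.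

Let us turn to the transition state of each member. By bond order is meant the Wiberg bond order in the IAO basis, by charge the IAO charge, at B3LYP-D3(BJ)/def2-SVP. The transition state is late in both members. Take the breaking bond one end at a time, beginning at the methylene carbon: the charge on C1 at the transition state of the hydrogen member, -0.21 e, and that at the transition state of the formyl member, -0.21 e, are about the same. At the sulfur end, the hydrogen member has S6 with a charge of -0.02 e at the transition state of the hydrogen member, and the formyl member has S6 with a charge of 0.00 e at the transition state of the formyl member.

Next, look at where each opening ends, with the open chain: the reaction energy in electronic energy between the reactant and the product, each at its lowest located minimum at ωB97M-V/def2-TZVP//B3LYP-D3(BJ)/def2-SVP in the gas phase for the formyl member, 23.2 kcal/mol, is higher than that for the hydrogen member, 18.2 kcal/mol. One more pair of barriers remains for you to set beside the first. The barrier in electronic energy above the reactant at its lowest located minimum at B3LYP-D3(BJ)/def2-SVP in the gas phase for the formyl member, 26.5 kcal/mol, is higher than that for the hydrogen member, 24.1 kcal/mol.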